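The forecaster could see the drawn structures. It could see which bonds change, along with the level and the medium. It could see no number from the calculation. I start from the same place, with the drawing alone.

The reaction as drawn is `COC(=O)C[N+:9](=[CH2:5])[O-:2].CC(=O)O[CH:7]=[CH2:3]>>COC(=O)C[N:9]1[CH2:5][C@@H:7](OC(C)=O)[CH2:3][O:2]1`.

The step drawn here, read from left to right, is a 1,3-dipolar cycloaddition of a nitrone to an alkene.

Partner A is `[CH2:5]=[N+:9]([O-:2])CC(=O)OC`, which bears O2, C5 and N9, and partner B is `[CH2:3]=[CH:7]OC(C)=O`, which bears C3 and C7.

I fix the atoms before anything else. In partner A, C5 is double-bonded to N9, and N9 also carries O2. N9 bears a formal plus charge and O2 a formal minus charge. The same nitrogen holds an arm that ends in a methyl ester. In partner B, C7 carries the acetoxy group and is double-bonded to C3. C5-C7 forms. O2-C3 forms. C5-N9 drops to a single bond, and C7-C3 drops to a single bond. The product ring holds N9, C5, C7, C3 and O2, which makes five atoms.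

Now the forecaster's reasoning. It reasoned that C5 would be a small, open end. It judged that the alkene would be activated and the addition easy. From that it guessed a figure for the barrier. The forecaster reasoned that the acetoxy oxygen would push electron density toward C3. It expected the two ends to differ in polarity. It thought O2-C3 would be a little tighter than C5-C7. The forecaster concluded that the transition state would be central.

That is the forecast. I take the geometry next, one contact at a time.

The optimised structure has C5-C7 measuring 2.14 Å at the transition state.

The forecast of 2.25 Å for C5-C7 is 0.11 Å longer than the calculated value and counts as a hit.

The second contact comes next, with O2-C3 measuring 2.10 Å.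

The forecast of 2.08 Å for O2-C3 is 0.02 Å shorter than the calculated value and counts as a hit.

For scale, I look at the finished ring, with C5-C7 measuring 1.54 Å at the product end of the path and O2-C3 measuring 1.43 Å.

Distances alone leave one question open: how far has each bond come? I need a measure for that. Charges are IAO charges and bond orders are Wiberg bond orders in the IAO basis, at B3LYP-D3(BJ)/def2-SVP. The new bonds stand at a C5-C7 bond order of 0.41 at the transition state and an O2-C3 bond order of 0.37. Among the bonds already present, I note a C5-N9 bond order of 1.34, a C7-C3 bond order of 1.49 and an N9-O2 bond order of 1.22. C5-C7 has covered 42% of the way to its product bond order. O2-C3 has covered 39% of the way to its product bond order. On average the two forming bonds stand at 40% of their change in bond order.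

The blind forecast that the transition state would be central holds: this is a central transition state.

At the transition state, C5-C7 and O2-C3 are about equally far along. Along the path the bonds change in one stage.

Geometry is settled, so I move to energies. Here the level is ωB97M-V/def2-TZVP//B3LYP-D3(BJ)/def2-SVP in the gas phase, energies are told in electronic energy and a barrier is measured from the separated molecules, save where something else is named. The two ends of the path come first, and between them the calculation places a reaction energy that comes to -37.2 kcal/mol between the separate, relaxed molecules of the two sides, in electronic energy at ωB97M-V/def2-TZVP//B3LYP-D3(BJ)/def2-SVP in the gas phase.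

Then the orbitals of the separate partners. Partner A has the HOMO of partner A at -6.3 eV at B3LYP-D3(BJ)/def2-SVP and the LUMO of partner A at -0.9 eV at B3LYP-D3(BJ)/def2-SVP. Partner B has the HOMO of partner B at -7.0 eV at B3LYP-D3(BJ)/def2-SVP and the LUMO of partner B at -0.5 eV at B3LYP-D3(BJ)/def2-SVP. The gap from the HOMO of partner A to the LUMO of partner B at B3LYP-D3(BJ)/def2-SVP, 5.8 eV, is smaller than the gap from the HOMO of partner B to the LUMO of partner A at B3LYP-D3(BJ)/def2-SVP, 6.1 eV.

What does it cost to reach the transition state? I split that question in two: the shape each partner must take, and what the partners give each other once they are in that shape. The electronic distortion energy of partner A at B3LYP-D3(BJ)/def2-SVP in the gas phase, 15.7 kcal/mol, is larger than that of partner B, 9.8 kcal/mol. Against that cost stands an electronic interaction energy of -21.9 kcal/mol between the two distorted partners at the transition state at B3LYP-D3(BJ)/def2-SVP in the gas phase. The 15.7 kcal/mol of electronic energy to distort partner A, the 9.8 kcal/mol of electronic energy to distort partner B and the electronic interaction energy of -21.9 kcal/mol between them add up to the barrier of 3.6 kcal/mol in electronic energy above the separated molecules at B3LYP-D3(BJ)/def2-SVP in the gas phase.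

One figure remains, the one I set out to reach. The calculation arrives at a barrier that comes to 11.2 kcal/mol above the separated molecules, in electronic energy at ωB97M-V/def2-TZVP//B3LYP-D3(BJ)/def2-SVP in the gas phase.

The blind forecast of 15.5 kcal/mol for the barrier in electronic energy above the separated molecules at ωB97M-V/def2-TZVP//B3LYP-D3(BJ)/def2-SVP in the gas phase lies 4.3 kcal/mol over the calculated value.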